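`C=[CH:5][C:2](=[O:8])/[N:4]=[C:9](/N)O`

C9-C5 is the bond that forms, and C2-C5 is the bond that breaks, in the step `C=[CH:5][C:2](=[O:8])/[N:4]=[C:9](/N)O>>C=[CH:5][C:9](N)(O)[N:4]=[C:2]=[O:8]`. The class of this step gathers steps that start from one molecule, drawn from two public data sets and recomputed at one level, in each of which, as here, a carbon-carbon bond forms, a carbon-carbon bond breaks, a carbon-nitrogen single bond becomes a double bond and a carbon-nitrogen double bond becomes a single bond. Of a structure only the changing bonds, and which of them have an atom in common, decide on membership; 10 non-hydrogen atoms is the largest member's size.

The reactant is an open-chain molecule with a vinyl group at one end. C5 is the inner carbon of that vinyl group: it bears one hydrogen, is doubly bonded to a terminal methylene carbon, and is singly bonded to the carbonyl carbon C2. C2 bears the carbonyl oxygen O8 and is singly bonded to N4. N4 carries no hydrogen and is an imine nitrogen, doubly bonded to C9. C9 carries an amino group and a hydroxy group, so it is bonded to three heteroatoms and to no carbon. The two carbons C2 and C9 are joined through N4, and the vinyl group passes from one to the other: C2-C5 breaks and C9-C5 forms in the same step. At the saddle point, C5, C2, N4 and C9 form a four-membered ring, with O8 outside it. C2-N4 rises to a double bond, and C9-N4 drops to a single bond. The product holds an isocyanate group, in which C2 has double bonds to N4 and O8 and no bond to carbon. C9 is now a saturated carbon bearing the vinyl group, the amino group, the hydroxy group and N4. The two barriers told here count from the minimum at the reactant end of the path; in this class one molecule passes through the saddle point; all at B3LYP-D3(BJ)/def2-SVP, geometries and harmonic frequencies too, as an ideal gas at 298.15 K and 1 atm. To the electronic barrier are added the changes in zero-point energy and thermal enthalpy and the entropy term, which is minus the temperature times the change in entropy. A correction of -2.0 kcal/mol leads from this step's barrier of 80.5 kcal/mol in electronic energy to 78.5 kcal/mol in free energy. One molecule keeps its translation and nearly all its rotation: the entropy term alone comes to -0.1 kcal/mol. Counted over 139 of the class's steps, the correction has a median of -2.2 kcal/mol; the middle four fifths reach from -4.0 kcal/mol to -0.6 kcal/mol; the step told here lies inside that range. To estimate a further step of this class, take 2.2 kcal/mol off its electronic barrier and expect to be within 1.8 kcal/mol, as for at least four in five counted steps. For this step the median correction gives 78.3 kcal/mol, the computed barrier 78.5 kcal/mol: a gap of 0.2 kcal/mol, inside the margin.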